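Student: If I quote a barrier for the addition of `CC(N)=O` to `N#CCO`, how far does the number depend on the level at which it was obtained?

Tutor: Begin with the structures as drawn. In `OC[C:4]#[N:1]` the nitrile carbon C4 carries a hydroxymethyl group and is triply bonded to N1. In `C[C:5](=O)[NH2:2]` the carbonyl carbon C5 bears a methyl group, the carbonyl oxygen and the amino nitrogen N2. The product is `C[C:5](=O)/[N:1]=[C:4](/CO)[NH2:2]`. There the amino group sits on C4, and the acetyl group sits on N1. Read bond by bond, C4-N2 forms, N1-C5 forms, and C5-N2 breaks. The triple bond C4-N1 is drawn as a double bond in the product. At the saddle point the reacting atoms C4, N1, C5 and N2 form a ring of four atoms.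

The saddle point and the minima on both sides of it were optimised at B3LYP-D3(BJ)/def2-SVP in the gas phase. Each further level is a single point on those structures. Two questions are open. How high is the barrier at each level? By how much does each of the other levels differ from the level of the geometries?

A convention comes before the energies: unless something else is named, an energy here is an electronic energy at B3LYP-D3(BJ)/def2-SVP in the gas phase, and a barrier is counted from the separated molecules.

Now the barriers, one level after another: keeping the structures of the saddle point and of the minima on both sides as B3LYP-D3(BJ)/def2-SVP gave them, the barrier in electronic energy above the separated molecules in the gas phase is 45.5 kcal/mol at B3LYP-D3(BJ)/def2-SVP, 50.8 kcal/mol at M06-2X/def2-TZVP and 49.6 kcal/mol at ωB97M-V/def2-TZVP.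

The shifts against the level of the geometries come next, in the same order of levels. For this saddle point the calculation finds that, in electronic energy in the gas phase, the change from B3LYP-D3(BJ)/def2-SVP to M06-2X/def2-TZVP//B3LYP-D3(BJ)/def2-SVP raises the barrier, counted from the separated molecules, by 5.3 kcal/mol. For the remaining level, in electronic energy in the gas phase, the change from B3LYP-D3(BJ)/def2-SVP to ωB97M-V/def2-TZVP//B3LYP-D3(BJ)/def2-SVP raises the barrier, counted from the separated molecules, by 4.1 kcal/mol.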